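Where on its path does the saddle point of this step lie, and where does that place the step among the steps of its class? At the reactant end of the path, before any bond has started to change, the molecule is an open chain of six carbons with a pyridine ring on one end, and the step as drawn is `c1cc(/[CH:7]=[CH:9]/[CH:1]=[CH:6]\[CH:2]=[CH2:3])ccn1>>c1cc([C@H:7]2[CH2:3][CH:2]=[CH:6][CH:1]=[CH:9]2)ccn1`. The step drawn here, read from left to right, is a 6 pi electrocyclic ring closure.

In the labelled reactant the chain runs C7, C9, C1, C6, C2, C3. Three double bonds, C7-C9, C1-C6 and C2-C3, alternate with two single bonds, C9-C1 and C6-C2. The central double bond C1-C6 is drawn cis, with C9 and C2 on the same side, and C7-C9 is drawn trans, with the pyridine ring and C1 on opposite sides.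

The two atoms that become joined are the chain ends, C3 and C7, and they differ as drawn. C3 is a bare methylene end: it carries two hydrogens and no substituent. C7 carries one hydrogen and the pyridine ring, attached through the ring carbon opposite the nitrogen. The inner atoms C9, C1, C6 and C2 each carry one hydrogen and nothing else, so the pyridine ring is the one substituent on the whole chain. That ring bears no formal charge, and none of its bonds stands among those that change.

One new bond forms, C3-C7, and it closes the ring. No bond breaks. The other five bonds change their order: C2-C6 rises to a double bond and C1-C9 rises to a double bond, while C3-C2 drops to a single bond, C6-C1 drops to a single bond and C9-C7 drops to a single bond.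

The product `[CH:6]1=[CH:2][CH2:3][C@H:7](c2ccncc2)[CH:9]=[CH:1]1` is a cyclohexadiene, a carbocycle of six ring atoms. Its two double bonds are C2-C6 and C1-C9, linked through the single bond C6-C1. C3 is now a ring methylene between C2 and C7. C7 is now a ring carbon with four single bonds, to hydrogen, to C3, to C9 and to the pyridine ring, and it is drawn as a stereocentre of one configuration.

At B3LYP-D3(BJ)/def2-SVP in the gas phase: electronic energies, counted from the minimum at the reactant end of the path; a bond's progress is the share made of its change in Wiberg bond order between the path's two ends. 18.9 kcal/mol is the barrier, -19.6 kcal/mol the reaction energy. The saddle point in numbers: C3-C7 2.28 Å (bond order 0.40). 40%: so far the forming bond has come at the saddle point; over 174 steps of the class, computed alike, the median is 40%, and the middle eight tenths run from 37% to 41%: this step lies at that median. Cut in two at their median reaction energy, -22.7 kcal/mol, these steps part so: the more downhill half has its saddle points at a median of 41%, the other half at 39%: in this class the two halves do not part clearly; this step is of the less downhill half. Taken class by class, 87 classes computed alike: the classes' saddle points lie at a median of 27% in the third with the most downhill median reaction energies (-107.9 kcal/mol to -31.5 kcal/mol), 39% in the middle third, 51% in the third at the uphill end (-9.5 kcal/mol to +39.7 kcal/mol); this step's class, at -22.7 kcal/mol, belongs to the middle third; for related steps textbooks know this direction, the more downhill the earlier the saddle point, as the Hammond postulate.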